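A: The drawing comes first: `C[C:4](C)([CH3:6])[O:1][C:9](N(C(C)(C)C)C(=S)N/N=C1/c2c(cc(O)cc2)O[C@H](c2ccc(O)cc2)C1)=[O:7]>>[C:4](C)(C)=[CH2:6].CC(C)(C)N(C(N/N=C1/c2c(cc(O)cc2)O[C@@H](C1)c1ccc(cc1)O)=S)[C:9]([OH:7])=[O:1]`. The forecaster thought of a concerted step on seeing it.

B: In kind, the step is a loss of isobutene from a tert-butyl carbamate. What did the forecaster make of C4-O1 and C6-H6?

A: The forecaster reasoned that the step would be strongly asynchronous. It thought the tertiary carbon C4 would stabilise positive charge very well. It expected C4-O1 to stretch far ahead of hydrogen transfer.

B: What would the transition state look like on that reading?

A: The forecaster pictured a tight ion pair of a tert-butyl cation and a carboxylate-like anion. H6 should move within that pair and stay somewhat closer to C6 than to O7. It expected a strongly stretched C4-O1 beside a moderately lengthened C6-H6.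

B: And how did the forecaster reason toward the barrier?

A: The forecaster reasoned from simple tert-butyl esters in the gas phase, where charge separation would find little support. It thought the thiocarbonyl group would compete for the nitrogen lone pair. It thought the tert-butyl group on nitrogen would twist the carbamate out of conjugation. Both effects should make the departing carboxylate-like unit a better leaving group.

B: Would O7 suffer from the weaker donation?

A: O7 should be a little less basic. The forecaster judged that bond heterolysis would dominate this transition state. The net effect should be a reduction of the barrier.

B: Now the calculation. What do the drawn structures fix before any number comes in?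

A: The reactant has O1 on C4 and O7 doubly bonded to C9. In the products C4 and O1 are no longer bonded, C4 and C6 share the double bond of isobutene, O1 is doubly bonded to C9, and O7, now singly bonded to C9, carries the former H6.

B: Then the bond to O1.

A: The computation shows C4-O1 of length 1.46 Å at the start of the path, and beside it C4-O1 measuring 2.25 Å at the saddle. The forecast of 2.30 Å for C4-O1 is 0.05 Å longer than the calculated value.

B: And the bond to H6 on the carbon side?

A: Here the optimised structures have C6-H6 of length 1.09 Å at the reactant end of the path, and beside it C6-H6 measuring 1.25 Å at the saddle. The guess of 1.30 Å for C6-H6 is 0.05 Å longer than the calculated value.

B: What about the bond that forms?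

A: Its two pictures show O7-H6 measuring 1.42 Å at the saddle point and O7-H6 measuring 0.98 Å in the path's last minimum.

B: What do bond orders add?

A: Bond orders are of Wiberg's kind, taken from GFN2-xTB. The saddle point has C4-O1 with a bond order of 0.15 in the transition state, C6-H6 with a bond order of 0.54 and O7-H6 with a bond order of 0.27. Around C9 the same structure shows C9-O7 with a bond order of 1.43 and O1-C9 with a bond order of 1.54. In the carbon frame of the departing group it shows C4-C6 with a bond order of 1.37.

B: That leaves the energy.

A: Gas-phase electronic energy is meant, counted from the reactant-side minimum. Geometries and energies come from OrbMol v2, which is a neural network potential. The potential was fitted to ωB97M-V in def2-TZVPD. A small network trained on related steps at the potential's target DFT level corrected the electronic energies. The step carries an energy of reaction of 17.0 kcal/mol between the path's two minima, where the products stay together as one complex. The height of the saddle point comes out as a barrier of 45.8 kcal/mol. The blind guess of 36.0 kcal/mol for the barrier lies 9.8 kcal/mol under the calculated value. The barrier belongs to a single initial conformer. The electronic energies include no zero-point energy, while a hydrogen moves in this step.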